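`CC(=O)O/[CH:6]=[CH:8]/[CH:5]=[CH:2]/C.C/[CH:1]=[CH:9]/[N+](=O)[O-]`

Let us start with the ring of six reacting atoms at the saddle point: C2, C5, C8, C6, C9 and C1, in the exo arrangement. We draw the diene `CC(=O)O/[CH:6]=[CH:8]/[CH:5]=[CH:2]/C` on the left of the board and the nitroalkene `C/[CH:1]=[CH:9]/[N+](=O)[O-]` beside it. C6 carries the acetoxy group and C2 a methyl group; C9 carries the nitro group and C1 a methyl group. Two bonds form, C2-C1 and C6-C9. Inside the diene, C2-C5 drops to a single bond and C8-C6 drops to a single bond, while C5-C8 rises to a double bond. In the nitroalkene, C1-C9 drops to a single bond. What we end with is the cyclohexene `CC(=O)O[C@H:6]1[CH:8]=[CH:5][C@@H:2](C)[C@@H:1](C)[C@@H:9]1[N+](=O)[O-]`.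

The saddle point and the minima on both sides are optimised at B3LYP-D3(BJ)/def2-SVP, and each of the other levels is a single point on those geometries. Now we need an energy, and a convention for it: barriers are counted from the separated molecules; unless something else is named they are given in electronic energy, in the gas phase, at B3LYP-D3(BJ)/def2-SVP.

What does the choice of level do to the height of this one saddle point? In which direction does each level shift it, and by how much? We take the levels in the order of their names. Set against B3LYP-D3(BJ)/def2-SVP, PBE0-D3(BJ)/def2-SVP//B3LYP-D3(BJ)/def2-SVP lowers the barrier, counted from the separated molecules, by 1.2 kcal/mol, both in electronic energy in the gas phase. Set against B3LYP-D3(BJ)/def2-SVP, PBE0-D3(BJ)/def2-TZVP//B3LYP-D3(BJ)/def2-SVP raises the barrier, counted from the separated molecules, by 3.4 kcal/mol, both in electronic energy in the gas phase. Then the other pair on our list. Set against B3LYP-D3(BJ)/def2-SVP, ωB97X-D/def2-SVP//B3LYP-D3(BJ)/def2-SVP raises the barrier, counted from the separated molecules, by 4.4 kcal/mol, both in electronic energy in the gas phase. Set against B3LYP-D3(BJ)/def2-SVP, ωB97X-D/def2-TZVP//B3LYP-D3(BJ)/def2-SVP raises the barrier, counted from the separated molecules, by 9.6 kcal/mol, both in electronic energy in the gas phase.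

With the shifts on the board, we write the heights themselves next to them, in the same order. In the calculation, the barrier in electronic energy above the separated molecules in the gas phase, always with the saddle point and the minima on both sides as optimised at B3LYP-D3(BJ)/def2-SVP, comes to 7.6 kcal/mol at B3LYP-D3(BJ)/def2-SVP, 6.5 kcal/mol at PBE0-D3(BJ)/def2-SVP, 11.0 kcal/mol at PBE0-D3(BJ)/def2-TZVP, 12.0 kcal/mol at ωB97X-D/def2-SVP and 17.2 kcal/mol at ωB97X-D/def2-TZVP.

How does the energy of the whole step, from the two molecules to the cyclohexene, come out? At the geometry's own level we have a reaction energy of -42.2 kcal/mol in electronic energy between the separate, relaxed molecules of the two sides at B3LYP-D3(BJ)/def2-SVP in the gas phase. The second level on the list yields a reaction energy of -51.0 kcal/mol in electronic energy between the separate, relaxed molecules of the two sides at PBE0-D3(BJ)/def2-SVP//B3LYP-D3(BJ)/def2-SVP in the gas phase. Next comes a reaction energy of -44.9 kcal/mol in electronic energy between the separate, relaxed molecules of the two sides at PBE0-D3(BJ)/def2-TZVP//B3LYP-D3(BJ)/def2-SVP in the gas phase. For the fourth entry we write a reaction energy of -50.5 kcal/mol in electronic energy between the separate, relaxed molecules of the two sides at ωB97X-D/def2-SVP//B3LYP-D3(BJ)/def2-SVP in the gas phase. The final entry on the board is a reaction energy of -43.4 kcal/mol in electronic energy between the separate, relaxed molecules of the two sides at ωB97X-D/def2-TZVP//B3LYP-D3(BJ)/def2-SVP in the gas phase.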